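`C[O:3][C@@H:4](N)/[N:9]=[CH:5]\C`

The ring in which the bonds change holds four atoms at the saddle point: C4, O3, C5 and N9. Before any number is trusted, the sceptic asks what the structures themselves say. The reaction as drawn is `C[O:3][C@@H:4](N)/[N:9]=[CH:5]\C>>C[O:3][C@H:5](C)/[N:9]=[CH:4]\N`. On the left, C4 carries the methoxy oxygen O3 and an amino group, and a single bond joins it to N9; N9 is doubly bonded to C5, which carries a methyl group. On the right, O3 is bonded to C5. One bond forms, C5-O3, and one breaks, C4-O3. C5-N9 drops to a single bond, and C4-N9 rises to a double bond. The methyl group stays on C5, the amino group on C4.

Where does the geometry come from? The saddle point and the minima on both sides were optimised at B3LYP-D3(BJ)/def2-SVP. The energies at M06-2X/def2-TZVP and ωB97M-V/def2-TZVP are single points on those structures. Three things have to be known now. By how much, and in which direction, does each of the other levels shift the barrier? How high is the barrier at each level? And where does the product end of the path lie against the reactant end at each of them? For the energies of this step, what follows is electronic energy at B3LYP-D3(BJ)/def2-SVP in the gas phase wherever nothing else is named, with each barrier counted from the minimum at the reactant end of the path.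

The shifts come before the barriers themselves. What does a single point at M06-2X/def2-TZVP do to the barrier? Set against B3LYP-D3(BJ)/def2-SVP, M06-2X/def2-TZVP//B3LYP-D3(BJ)/def2-SVP raises the barrier, counted from the minimum at the reactant end of the path, by 8.5 kcal/mol, both in electronic energy in the gas phase. And a single point at ωB97M-V/def2-TZVP? Set against B3LYP-D3(BJ)/def2-SVP, ωB97M-V/def2-TZVP//B3LYP-D3(BJ)/def2-SVP raises the barrier, counted from the minimum at the reactant end of the path, by 4.9 kcal/mol, both in electronic energy in the gas phase.

Those are differences between levels, and the heights remain to be told. How high, then, does the saddle point stand? Keeping the structures of the saddle point and of the minima on both sides as B3LYP-D3(BJ)/def2-SVP gave them, the barrier in electronic energy above the minimum at the reactant end of the path in the gas phase is 51.4 kcal/mol at B3LYP-D3(BJ)/def2-SVP, 59.9 kcal/mol at M06-2X/def2-TZVP and 56.3 kcal/mol at ωB97M-V/def2-TZVP.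

That leaves the two ends of the path, and the same question of level applies to them. Product set against reactant, the calculation gives a reaction energy in electronic energy between the minima at the two ends of the path at B3LYP-D3(BJ)/def2-SVP in the gas phase that comes to -13.8 kcal/mol. Next comes a reaction energy in electronic energy between the minima at the two ends of the path at M06-2X/def2-TZVP//B3LYP-D3(BJ)/def2-SVP in the gas phase that comes to -12.8 kcal/mol. The remaining level gives a reaction energy in electronic energy between the minima at the two ends of the path at ωB97M-V/def2-TZVP//B3LYP-D3(BJ)/def2-SVP in the gas phase that comes to -12.3 kcal/mol.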